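Bonds to settle in `N[C:9](=O)[CH2:7][NH:5][CH3:8]>>[NH+:5](=[CH2:8])[CH2-:7].N[CH:9]=O`: C9-H8 forms, C7-C9 breaks and C8-H8 breaks. The bonds that change in this step: a carbon-hydrogen bond forms, a carbon-carbon bond breaks, a carbon-hydrogen bond breaks and a carbon-nitrogen single bond becomes a double bond; the members of its class, steps that start from one molecule, drawn from two public data sets and recomputed here, share this pattern. The sorting looks at the changing bonds and at which of them share an atom, at nothing beyond in the molecule; the members hold up to 10 non-hydrogen atoms.

Notes on the reactant, `N[C:9](=O)[CH2:7][NH:5][CH3:8]`, an open chain with an amide at one end and a methyl group at the other. N5 is a secondary amine nitrogen: it carries its own hydrogen and sits between C7 and C8. C8 is the methyl carbon, and H8 is one of its three hydrogens. C7 is a methylene carbon with two hydrogens, bonded to N5 on one side and to C9 on the other. C9 is the carbonyl carbon of a primary amide; it bears the oxygen and the amino group, and it has no hydrogen in the reactant. At the saddle point, the reacting atoms H8, C8, N5, C7 and C9 form a ring of five atoms.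

Two molecules come out. One is formamide, `N[CH:9]=O`, in which C9 bears the former H8 in the place that C7 held. The other is `[CH2:8]=[NH+:5][CH2-:7]`. In that molecule, C8-N5 rises to a double bond. As drawn, N5 bears a positive charge, C8 is a methylene end, and C7 is a methylene carbon with a negative charge, bonded to N5 alone.

The two barriers are taken from the minimum at the reactant end of the path; one level serves throughout, B3LYP-D3(BJ)/def2-SVP, for geometries and harmonic frequencies too; free energies are for an ideal gas at 1 atm, 298.15 K; in this class one molecule passes through the saddle point. Three terms lead from the electronic barrier to the free energy of activation: zero-point energy, thermal enthalpy, and minus the temperature times the entropy, each as a change. This step's barrier goes from 67.4 kcal/mol in electronic energy to 63.8 kcal/mol in free energy: by -3.6 kcal/mol. Counted over 69 of the class's steps, the correction has a median of -6.3 kcal/mol; the middle four fifths reach from -7.3 kcal/mol to -4.1 kcal/mol; the step told here lies over that range. To estimate a further step of this class, take 6.3 kcal/mol off its electronic barrier and expect to be within 2.2 kcal/mol, as for at least four in five counted steps. Here: 61.1 kcal/mol with the median correction, 63.8 kcal/mol by the calculation: 2.7 kcal/mol apart, outside the margin.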